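Student: If I see only the two drawn molecules, how high a barrier and what kind of transition state can I work out for this ring closure?

Let me start with somebody who saw nothing but the structures. The forecaster thought at once of a three-atom unit adding across a carbon-carbon double bond, with both new bonds expected to close in a single passage. Look at what is drawn: partner A is `[CH:6]#[N+:8][O-:4]`, which bears O4, C6 and N8, and partner B is `C[C:5](C)=[CH:3]c1ccccc1`, which bears C3 and C5. C5 carries two methyl groups and C3 carries the phenyl ring. C6-C5 forms and O4-C3 forms, and the product `C[C:5]1(C)[CH:6]=[N:8][O:4][C@H:3]1c1ccccc1` holds a five-membered ring in which C5 has become quaternary.

For the barrier, the forecaster reasoned that the alkene would hand electron density to the three-atom unit, and that the phenyl group could steady the positive charge expected to gather on C3. That donation should ease the climb. The forecaster argued that the two methyl groups would make the approach to C5 costly, and that this should take the gain back again. It reasoned that joining the carbon end of the three-atom unit to the doubly methylated carbon would be the less comfortable orientation. For the look of the saddle point, the forecaster expected a reactant-like arrangement, with both new bonds still long. The carbon-carbon contact was expected to be stretched somewhat by the methyl groups. The forecaster thought that the help from the phenyl group would let the carbon-oxygen contact stay the longer of the two.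

Now to the calculation, beginning with geometry. At the saddle point the reacting atoms form a ring of five atoms. The optimised structure has C6-C5 at 2.16 Å at the transition state, to be set against C6-C5 at 1.51 Å at the product end of the path. On this carbon-carbon distance, the blind forecast of 2.22 Å for C6-C5 at the transition state came out 0.06 Å too long, which counts as a hit. The other contact to look at is the one from oxygen to the benzylic carbon, and here the saddle point shows O4-C3 at 2.49 Å, against O4-C3 at 1.45 Å at the product end of the path. The blind forecast of 2.38 Å for O4-C3 at the transition state came out 0.11 Å too short, which counts as a hit.

Lengths tell only part of how far a bond has come, and bond orders are the other handle. A word on terms is needed here: by bond order is meant the Wiberg bond order in the IAO basis, by charge the IAO charge, at B3LYP-D3(BJ)/def2-SVP. In that measure, C6-C5 has made 32% of its change in bond order at the transition state, and O4-C3 has made 20% of its change in bond order. For the pair, the two forming bonds have made 26% of their change in bond order on average. The bonds that give up order can be read in the same way, and the calculation finds C5-C3 with a bond order of 1.53 and C6-N8 with a bond order of 2.12. As to where the saddle point lies between the two ends, the blind forecast that the transition state would be early holds: the saddle point is early.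

That leaves the energy, which was the first part of your question. The convention comes before any figure: unless something else is named, an energy here is an electronic energy at ωB97M-V/def2-TZVP on geometries from B3LYP-D3(BJ)/def2-SVP in the gas phase, and a barrier is counted from the separated molecules. It helps to see what each molecule pays to reach its shape at the saddle point. On that count, the electronic distortion energy of partner A at B3LYP-D3(BJ)/def2-SVP in the gas phase, 18.5 kcal/mol, is larger than that of partner B, 7.5 kcal/mol. What the two bent molecules get back from each other is an electronic interaction energy of -13.2 kcal/mol between the two distorted partners at the transition state at B3LYP-D3(BJ)/def2-SVP in the gas phase. On the geometry level itself this comes out as a 12.9 kcal/mol barrier in electronic energy above the separated molecules at B3LYP-D3(BJ)/def2-SVP in the gas phase. The whole addition ends with a -47.9 kcal/mol reaction energy in electronic energy between the separate, relaxed molecules of the two sides at ωB97M-V/def2-TZVP//B3LYP-D3(BJ)/def2-SVP in the gas phase. The climb that you asked about is an 18.2 kcal/mol barrier in electronic energy above the separated molecules at ωB97M-V/def2-TZVP//B3LYP-D3(BJ)/def2-SVP in the gas phase. Regarding that height, the blind forecast of 14.5 kcal/mol for the barrier in electronic energy above the separated molecules at ωB97M-V/def2-TZVP//B3LYP-D3(BJ)/def2-SVP in the gas phase came out 3.7 kcal/mol too low.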